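Which bonds change in `[H]/N=[CH:7]/[C:9](C)(C)[C:8](=O)O>>C[C:9](C)=[C:7]=N.O=[CH:8]O`, how high is the barrier, and how far have the bonds come at the transition state?

On sight of the structures the forecaster pictured a concerted four-center fragmentation in which H7 would cross from C7 to C8 while C9-C8 would break. As drawn, C7 carries H7 and a double bond to nitrogen, and C9 bears two methyl groups and links C7 to the carboxyl carbon C8. C8-H7 forms, C7-H7 breaks, C9-C8 breaks and C9-C7 rises to a double bond, all in the same step, which leaves `C[C:9](C)=[C:7]=N` and `O=[CH:8]O`. The reacting atoms C7, C9, C8 and H7 form a ring of four atoms at the transition state.

The forecaster reasoned that the hydrogen would travel as a hydride to an electrophilic carboxyl carbon through a cramped ring. It expected the two methyl groups on C9 and the oxygens on C8 to give some relief. It still expected a barrier above that of six-center retro-ene steps. The forecaster reasoned that bond cleavage and hydride transfer would be synchronous and that the products would lie not strongly downhill. The transition state should therefore be central. The forecaster expected C9-C8 to be clearly stretched at that point and C8-H7 to be still elongated.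

Height comes first, under one convention: unless something else is named, an energy here is an electronic energy at ωB97M-V/def2-TZVP on geometries from B3LYP-D3(BJ)/def2-SVP in the gas phase, and a barrier is counted from the minimum at the reactant end of the path. Overall the step carries a 29.5 kcal/mol reaction energy in electronic energy between the minima at the two ends of the path at ωB97M-V/def2-TZVP//B3LYP-D3(BJ)/def2-SVP in the gas phase. For the climb itself, on the geometries optimised at B3LYP-D3(BJ)/def2-SVP, the saddle point's and those of the minima on both sides, the barrier in electronic energy above the minimum at the reactant end of the path in the gas phase comes to 86.7 kcal/mol at B3LYP-D3(BJ)/def2-SVP, 88.7 kcal/mol at M06-2X/def2-TZVP and 89.0 kcal/mol at ωB97M-V/def2-TZVP. The blind forecast of 66.0 kcal/mol for the barrier in electronic energy above the minimum at the reactant end of the path at ωB97M-V/def2-TZVP//B3LYP-D3(BJ)/def2-SVP in the gas phase lies 23.0 kcal/mol under the calculated value.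

The geometry of the saddle point comes next. In the optimised structures C9-C8 starts with a C9-C8 distance of 1.53 Å at the reactant end of the path and stands at a C9-C8 distance of 1.63 Å at the transition state. The forecast of 2.05 Å for C9-C8 is 0.42 Å longer than the calculated value. The new bond C8-H7 shows a C8-H7 distance of 1.26 Å, beside a C8-H7 distance of 1.11 Å at the product end of the path. The blind forecast of 1.45 Å for C8-H7 at the transition state is 0.19 Å longer than the calculated value. The bond C7-H7 has a C7-H7 distance of 1.11 Å at the reactant end of the path and a C7-H7 distance of 1.87 Å at the transition state.

How far each bond has come needs a scale: the charges are IAO charges and the bond orders are of Wiberg's kind, in the IAO basis, at B3LYP-D3(BJ)/def2-SVP. The calculation has a C8-H7 bond order of 0.65 at the transition state, a C7-H7 bond order of 0.15 and a C9-C8 bond order of 0.76. The bond between C9 and C7 stands with a C9-C7 bond order of 1.07. As progress, C8-H7 stands at 73% of its change in bond order, C7-H7 stands at 83% of its change in bond order and C9-C8 stands at 17% of its change in bond order. As to sequence, along the path C7-H7 and C8-H7 change together, and along the path C8-H7 changes before C9-C8. The forecast that bond cleavage and hydride transfer would be synchronous does not hold: the transfer of H7 runs ahead of the C9-C8 cleavage. The path has a single stage. The three forming and breaking bonds have made 58% of their change in bond order on average at the transition state. The blind forecast that the transition state would be central holds: the saddle point is central.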